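What barrier and what reaction energy does this step have at each of three levels of theory?

The ring of atoms in which the bonds change comes from the reaction as drawn: `COC(=O)[CH:1]=[N+:2]=[N-:4].COC[C:3]#[C:8]C>>COC[C:3]1=[C:8](C)[N:4]=[N:2][C@@H:1]1C(=O)OC`. As drawn, from left to right, this step is a 1,3-dipolar cycloaddition of a diazo compound to an alkyne. On the left, C1 bears the ester group and one hydrogen and is joined to N2, with N4 at the end of the chain. In the partner, C3 bears the methoxymethyl group, C8 bears the methyl group, and a triple bond joins them. Two bonds form: C1-C3 closes one side of the ring and N4-C8 closes the other. C1-N2 drops to a single bond. C3-C8 is drawn triple on the left and double on the right, and N2-N4 is drawn double on both sides. At the saddle point the reacting atoms C1, N2, N4, C8 and C3 form a ring of five atoms, and the carbonyl group on C1 is s-trans.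

The saddle point and the minima on both sides were optimised at B3LYP-D3(BJ)/def2-SVP, the geometries' own level. The other two levels are single points on those geometries. Which numbers belong to each level?

Energies are given in electronic energy at B3LYP-D3(BJ)/def2-SVP in the gas phase and a barrier is counted from the separated molecules, unless something else is named. For the level of the optimisation, the calculation gives the step a 15.5 kcal/mol barrier above the separated molecules, in electronic energy at B3LYP-D3(BJ)/def2-SVP in the gas phase. Between its two sides stands a reaction energy of -47.2 kcal/mol between the separate, relaxed molecules of the two sides, in electronic energy at B3LYP-D3(BJ)/def2-SVP in the gas phase.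

Now the basis set. B3LYP-D3(BJ)/6-31G(d) keeps the functional of the optimisation and takes another basis set. What does this level give for the same saddle point? A single point on those structures yields a 14.0 kcal/mol barrier above the separated molecules, in electronic energy at B3LYP-D3(BJ)/6-31G(d)//B3LYP-D3(BJ)/def2-SVP in the gas phase. For the two sides it comes to a reaction energy of -50.2 kcal/mol between the separate, relaxed molecules of the two sides, in electronic energy at B3LYP-D3(BJ)/6-31G(d)//B3LYP-D3(BJ)/def2-SVP in the gas phase. In electronic energy in the gas phase, the change from B3LYP-D3(BJ)/def2-SVP to B3LYP-D3(BJ)/6-31G(d)//B3LYP-D3(BJ)/def2-SVP lowers the barrier, counted from the separated molecules, by 1.5 kcal/mol.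

Next comes the functional. PBE0-D3(BJ)/def2-SVP keeps the basis set of the optimisation and takes another functional. What does this level give? Its single point yields a 15.1 kcal/mol barrier above the separated molecules, in electronic energy at PBE0-D3(BJ)/def2-SVP//B3LYP-D3(BJ)/def2-SVP in the gas phase. For the two sides it comes to a reaction energy of -55.3 kcal/mol between the separate, relaxed molecules of the two sides, in electronic energy at PBE0-D3(BJ)/def2-SVP//B3LYP-D3(BJ)/def2-SVP in the gas phase. In electronic energy in the gas phase, the change from B3LYP-D3(BJ)/def2-SVP to PBE0-D3(BJ)/def2-SVP//B3LYP-D3(BJ)/def2-SVP moves the barrier, counted from the separated molecules, by 0.4 kcal/mol: the two values count as about the same.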